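Begin with the ring of atoms in which the bonds change: it has six members, and you can read each of them off the reaction as drawn, `C[B:2](C)[O:5][C:8](c1ccncc1)=[CH2:4].[CH2:7]=[O:3]>>C[B:2](C)[O:3][CH2:7][CH2:4][C:8](c1ccncc1)=[O:5]`.

The step drawn here, read from left to right, is an aldol addition of a boron enolate to an aldehyde over a ring of six in which boron passes from the enolate's oxygen to the aldehyde's.

What stands on the left? One molecule is the boron enolate `[CH2:4]=[C:8]([O:5][B:2](C)C)c1ccncc1`, and it brings B2, O5, C8 and C4 to the ring, with boron on O5 and a carbon-carbon double bond between C8 and C4. The other is formaldehyde, `[CH2:7]=[O:3]`, the aldehyde of this step, and it brings C7 and O3, joined by a double bond. And on the right? You find one molecule, `CB(C)OCCC(=O)c1ccncc1`, a ketone whose chain ends in an oxygen bound to boron.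

Which bonds are new? C4-C7 forms, joining the methylene end of the enolate to the carbon of the aldehyde, and B2-O3 forms, joining boron to the oxygen of the aldehyde. Which bond is gone? O5-B2 breaks. Now look at the drawn orders: C8-O5 rises to a double bond, C4-C8 drops to a single bond, and O3-C7 drops to a single bond.

What sits at the reacting atoms? B2 carries two methyl groups, and C8 carries a pyridine ring, attached through the carbon opposite its nitrogen.

Each reaction energy is the difference between the separate, relaxed molecules of the two sides: what the product side has, less what the reactant side has; a single level serves throughout, B3LYP-D3(BJ)/def2-SVP in the gas phase, for geometries and harmonic frequencies too; in this class two molecules become one; the free energies refer to 298.15 K and to ideal gases at 1 atm each; by the entropy term is meant minus the temperature times the step's change of entropy: plus where entropy falls, minus where it rises.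

This step's reaction energy is -35.5 kcal/mol in electronic energy and -18.9 kcal/mol in free energy: a correction of +16.6 kcal/mol.

+12.9 kcal/mol is the entropy term by itself: two freely moving molecules have become one, which trades translation and rotation for vibration; zero-point energy and thermal enthalpy make up the other +3.7 kcal/mol of the correction.

Whatever the class, over 30,148 computed steps in which two molecules become one, the largest with 28 non-hydrogen atoms, the correction has a median of +18.1 kcal/mol, and four in five lie between +16.0 kcal/mol and +19.8 kcal/mol; for a similar step of a class not counted here the rule by the count of molecules says: add 18.1 kcal/mol to its electronic reaction energy; margin 2.1 kcal/mol. The margin is too narrow for some kinds of joining, though, whose correction is only about 15 kcal/mol.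

In this class by itself 70 steps are counted: a median correction of +16.3 kcal/mol, with four in five from +15.0 kcal/mol to +16.9 kcal/mol; this step's own correction lies inside that range.

The class's rule gives a further step's reaction energy in free energy as its electronic reaction energy plus 16.3 kcal/mol, and its margin is 1.3 kcal/mol, that range's farthest reach from its median, which covers at least four in five of the counted steps; it is the correction's spread that the margin measures: how accurate the reaction energy is at this level is another matter.

Here the rule by the count of molecules yields -17.4 kcal/mol and the calculation -18.9 kcal/mol: a gap of 1.5 kcal/mol, inside that rule's margin of 2.1 kcal/mol.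

Worked with the class's median, -35.5 kcal/mol plus 16.3 kcal/mol comes to -19.2 kcal/mol, which lies 0.3 kcal/mol from the computed -18.9 kcal/mol, inside the class's margin of 1.3 kcal/mol; here the class's rule comes nearer.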